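Student: How high is the barrier when one ring of `C1O[C@H]1[C@H:1]1[CH2:8][O:3]1` opens to `[CH-]=[O+]C[C@H]1CO1`, and what does the transition state look like?

Tutor: Let us begin where somebody with only the drawings would begin. The forecaster thought at once of what kind of carbon C8 becomes. The forecaster pictured it as a carbon left with only two partners, held to the ring oxygen and to one hydrogen. It reasoned that a carbon-carbon bond would be given up with nothing of equal worth in return, so the barrier should stand above that of ordinary openings of such rings. The forecaster argued that the lone pairs on O3 would steady the new centre at C8, and that this should keep the barrier from being greater still.

Before we go on, read the changes off the labelled reaction, `C1O[C@H]1[C@@H:1]1[O:3][CH2:8]1>>C1O[C@H]1[CH2:1][O+:3]=[CH-:8]`. The reactant holds two three-membered rings joined by a single bond, each made of two carbons and one oxygen. Only the ring of C1, O3 and C8 takes part. C8-C1 breaks. C8-H8 breaks as well, and C1-H8 forms, so H8 crosses from one carbon to its neighbour. The reacting atoms C1, C8 and H8 make a ring of three atoms at the transition state. In the product C1 has become a methylene carbon between O3 and the untouched ring, and C8 is drawn with a negative formal charge next to a positive O3.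

On the look of the transition state, the forecaster reasoned that a product so costly should lend its shape to the saddle point. It expected the ring bond to be mostly parted there. The forecaster pictured H8 roughly midway between the two carbons, and it guessed that H8 would sit a touch closer to C1 than to C8.

Now the calculation. For the geometry it gives 1.18 Å for C1-H8 and 1.56 Å for C8-H8 and 1.86 Å for C8-C1 at the transition state. For scale, the starting ring has C8-C1 at 1.47 Å at the reactant end of the path and C8-H8 at 1.10 Å, and the new bond settles with C1-H8 at 1.10 Å at the product end of the path. On the position of H8 between its two carbons, C8-H8 at the transition state, 1.56 Å, is longer than C1-H8, 1.18 Å.

How much of each bond is left can be put in numbers too. A word on definitions: the bond orders are of Wiberg's kind, in the IAO basis and the charges are IAO charges, at B3LYP-D3(BJ)/def2-SVP. By that count the saddle point has a bond order of 0.66 for C1-H8 at the transition state and a bond order of 0.24 for C8-H8, along with a bond order of 0.37 for C8-C1. Averaged over the changes, the three forming and breaking bonds have made 71% of their change in bond order on average. As for the course of the path, the path runs in one stage.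

Then the energy you asked about. The convention comes before the number: barriers are counted from the minimum at the reactant end of the path; unless something else is named they are given in electronic energy, in the gas phase, at ωB97M-V/def2-TZVP//B3LYP-D3(BJ)/def2-SVP. The calculation gives a 77.1 kcal/mol barrier in electronic energy above the minimum at the reactant end of the path at ωB97M-V/def2-TZVP//B3LYP-D3(BJ)/def2-SVP in the gas phase. Across the whole step it gives a reaction energy of 46.0 kcal/mol in electronic energy between the minima at the two ends of the path at ωB97M-V/def2-TZVP//B3LYP-D3(BJ)/def2-SVP in the gas phase.

That leaves the guesses, one at a time. On the height of the climb, the blind forecast of 68.0 kcal/mol for the barrier in electronic energy above the minimum at the reactant end of the path at ωB97M-V/def2-TZVP//B3LYP-D3(BJ)/def2-SVP in the gas phase came out 9.1 kcal/mol too low. On where the saddle point lies along the path, the blind forecast that the transition state would be late holds: the transition state is late. On the new bond to hydrogen, the blind forecast of 1.30 Å for C1-H8 at the transition state came out 0.12 Å too long, which counts as a hit. On the old bond to hydrogen, the forecast of 1.32 Å for C8-H8 came out 0.24 Å too short.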